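Student: Take `CC(C)C[C@@H:7]([C:9](C)=[O:8])[SiH3:6]>>CC(C)C/[CH:7]=[C:9](\C)[O:8][SiH3:6]`. How high is the barrier, and what does the transition state look like?

Tutor: Begin with what the forecaster could see, and what it could not. It saw the two structures and the bonds that change, and it saw no number from the calculation.

Read the structures as it did. On the left, C7 carries the silyl group on Si6, an isobutyl chain and the carbonyl carbon C9. C9 bears a methyl group and the carbonyl oxygen O8. On the right, Si6 sits on O8, and C7 and C9 are joined by a double bond. So Si6-O8 forms and Si6-C7 breaks, while C9-O8 drops to a single bond and C7-C9 rises to a double bond.

The step drawn here, read from left to right, is a 1,3-shift of a silyl group from carbon to oxygen.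

The forecaster pictured silicon bridging C7 and O8 at the saddle point. It reasoned that silicon could expand its coordination to tolerate this. The forecaster reasoned that a constrained migration across a small ring would make the climb costly. The forecaster expected the carbon-silicon bond to be stretched at the saddle point. It expected the silicon-oxygen bond to be largely formed there, and still somewhat longer than in the product. The forecaster reasoned that a strong silicon-oxygen bond replacing a weaker silicon-carbon bond should release energy. It expected this release to pull the saddle slightly toward the reactant side. The forecaster expected the breaking and the making to keep pace. The forecaster concluded that the transition state would be central.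

Now to the calculation, starting with the bond that breaks. The reactant has an Si6-C7 distance of 1.91 Å at the reactant end of the path. The optimised saddle point carries an Si6-C7 distance of 2.25 Å at the transition state, and the forecast of 2.35 Å for Si6-C7 is 0.10 Å longer than the calculated value and counts as a hit.

Turn to the bond that forms. The path finishes on an Si6-O8 distance of 1.68 Å at the product end of the path. The saddle point itself has an Si6-O8 distance of 1.92 Å at the transition state, and the forecast of 1.95 Å for Si6-O8 is 0.03 Å longer than the calculated value and counts as a hit.

Lengths are one view of the saddle point, and electrons are another. Charges are IAO charges and bond orders are Wiberg bond orders in the IAO basis, at B3LYP-D3(BJ)/def2-SVP. Around silicon, the computed structure holds an Si6-O8 bond order of 0.44 at the transition state and an Si6-C7 bond order of 0.42. Along the carbon and oxygen framework stand a C7-C9 bond order of 1.35 and a C9-O8 bond order of 1.36. For the charges, Si6 goes from a charge of 0.61 e on Si6 at the reactant end of the path to a charge of 0.74 e on Si6 at the transition state. O8 goes from a charge of -0.40 e on O8 at the reactant end of the path to a charge of -0.50 e on O8 at the transition state. How far has the whole change come at the saddle point? The two forming and breaking bonds have made 54% of their change in bond order on average. The blind forecast that the transition state would be central holds: the saddle point is central.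

Energies are what remain. Unless the sentence names something else, read every energy as electronic energy with zero-point energy at ωB97M-V/def2-TZVP on geometries from B3LYP-D3(BJ)/def2-SVP in the gas phase and every barrier as measured from the reactant at its lowest located minimum. For the two ends of the step, the calculation arrives at a reaction energy that comes to -7.9 kcal/mol in electronic energy with zero-point energy between the reactant and the product, each at its lowest located minimum at ωB97M-V/def2-TZVP//B3LYP-D3(BJ)/def2-SVP in the gas phase. The climb over the saddle point is the remaining question, and the barrier in electronic energy with zero-point energy above the reactant at its lowest located minimum in the gas phase, always with the saddle point and the minima on both sides as optimised at B3LYP-D3(BJ)/def2-SVP, comes to 30.0 kcal/mol at B3LYP-D3(BJ)/def2-SVP, 26.0 kcal/mol at PBE0-D3(BJ)/def2-TZVP, 32.2 kcal/mol at ωB97X-D/6-311+G(d,p), 28.7 kcal/mol at ωB97X-D/def2-TZVP and 26.4 kcal/mol at ωB97M-V/def2-TZVP. The blind forecast of 37.0 kcal/mol for the barrier in electronic energy with zero-point energy above the reactant at its lowest located minimum at ωB97M-V/def2-TZVP//B3LYP-D3(BJ)/def2-SVP in the gas phase lies 10.6 kcal/mol over the calculated value.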